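First look at the drawing: `C/[C:6](N)=[CH:3]/[C:1](N)=[C:5](N)N>>C[C:6]1(N)[C:5](N)(N)[C:1](N)=[CH:3]1`. The forecaster thought of a thermal electrocyclic ring closure, in which the open diene would curl round until its two ends meet.

A bench chemist reads the same drawing bond by bond. C5-C6 is the new bond, C5-C1 and C6-C3 drop to single bonds, and C1-C3 rises to a double bond. The product is a four-membered ring of C1, C3, C6 and C5. Amino groups sit on every carbon of that chain but C3, and C5 carries two of them. C6 carries the methyl group as well.

The forecaster reasoned that this substitution would work against the closure. It reasoned that the nitrogens should stabilise the open form through conjugation with the double bonds. It expected C5 and C6 to turn tetrahedral in the product, and it expected the amino groups on those two carbons to lose their conjugation there. It expected the four-membered ring to add a further cost. The forecaster concluded that the closure should be distinctly uphill in energy. The forecaster inferred that such a step should have a late transition state, close in look to the product. It pictured the forming C5-C6 bond as already fairly short at that point. It argued that the lost conjugation should push the barrier above that of a parent diene.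

With the reasoning laid out, the energies are the first thing a chemist asks for. What does the step cost, and how high is the climb? For all that comes next, the level is ωB97M-V/def2-TZVP//B3LYP-D3(BJ)/def2-SVP in the gas phase and the energies are given in electronic energy, unless something else is named; a barrier is counted from the minimum at the reactant end of the path. The path runs in one stage. The balance of the whole step comes out as a 13.8 kcal/mol reaction energy in electronic energy between the minima at the two ends of the path at ωB97M-V/def2-TZVP//B3LYP-D3(BJ)/def2-SVP in the gas phase. The climb itself comes to a barrier of 50.1 kcal/mol in electronic energy above the minimum at the reactant end of the path at ωB97M-V/def2-TZVP//B3LYP-D3(BJ)/def2-SVP in the gas phase. The blind forecast of 42.0 kcal/mol for the barrier in electronic energy above the minimum at the reactant end of the path at ωB97M-V/def2-TZVP//B3LYP-D3(BJ)/def2-SVP in the gas phase came out 8.1 kcal/mol too low.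

Next on the list is the new bond. The optimised structures have C5-C6 measuring 1.62 Å at the product end of the path and C5-C6 measuring 2.22 Å at the transition state. The forecast of 2.15 Å for C5-C6 came out 0.07 Å too short, which counts as a hit.

Then comes the question of how the electrons are shared out over the carbon skeleton. By bond order is meant the Wiberg bond order in the IAO basis, by charge the IAO charge, at B3LYP-D3(BJ)/def2-SVP. Start with the charges on the two carbons of the new bond. The calculation has C5 with a charge of 0.18 e at the reactant end of the path and C5 with a charge of 0.17 e at the transition state. Its partner shows C6 with a charge of 0.11 e at the reactant end of the path and C6 with a charge of 0.10 e at the transition state.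

Now the bonds themselves. The skeleton has C5-C6 with a bond order of 0.39 and C5-C1 with a bond order of 1.17. The other two bonds show C1-C3 with a bond order of 1.51 and C6-C3 with a bond order of 1.23. How far along is the new bond? C5-C6 has covered 42% of the way to its product bond order. The blind forecast that the transition state would be late does not hold: the transition state is central.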